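`CC[N+:2](=[CH2:7])[O-:6].N#CC[CH:3]=[CH2:4]>>CC[N:2]1[CH2:7][CH2:4][C@@H:3](CC#N)[O:6]1`

`C1CC1[N+:2](=[CH2:7])[O-:6].N#CC[CH:3]=[CH2:4]>>N#CC[C@H:3]1[O:6][N:2](C2CC2)[CH2:7][CH2:4]1`

As drawn, from left to right, either reaction is a 1,3-dipolar cycloaddition of a nitrone to an alkene.

Same in both: the alkene partner and every bond change. The alkene is terminal, with C3 double-bonded to the methylene end C4 and a cyanomethyl group on C3. Its cyano group stays untouched. Same dipole core too: methylene carbon C7 is double-bonded to N2, which carries a formal plus charge, and O6 is singly bonded to N2 with a formal minus charge.

Two bonds form, in both the ethyl member and the cyclopropyl member: C7-C4 and O6-C3. C7-N2 drops to a single bond, and C4-C3 drops to a single bond. The formal charges on N2 and O6 are gone in the drawn products.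

The one change is the group on N2: an ethyl group in the ethyl member, a cyclopropyl group in the cyclopropyl member, attached through a ring carbon. So the varied group sits directly on a dipole atom. N2 forms neither new bond, but it is bonded to both C7 and O6, the atoms that do.

Each product is a saturated five-membered ring running N2, C7, C4, C3, O6, with the cyanomethyl group on C3 and the varied group on N2.

Two barriers that lie 1.0 kcal/mol or less apart count as too close to call; for either member a barrier is the height above the separated molecules; every barrier below is an electronic energy in the gas phase; no structure is optimised anew for either level: the geometries are those of B3LYP-D3(BJ)/def2-SVP. Each member's transition state is the endo one; the exo paths are not compared here.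

At B3LYP-D3(BJ)/def2-SVP the barrier is 5.7 kcal/mol for the ethyl member and 8.6 kcal/mol for the cyclopropyl member, a gap of 2.9 kcal/mol with the ethyl member as the lower.

At B3LYP-D3(BJ)/def2-TZVP the calculation gives 10.6 kcal/mol for the ethyl member and 13.0 kcal/mol for the cyclopropyl member, a gap of 2.4 kcal/mol with the ethyl member as the lower.

Set against B3LYP-D3(BJ)/def2-SVP, B3LYP-D3(BJ)/def2-TZVP moves the ethyl member's barrier by +4.9 kcal/mol and the cyclopropyl member's by +4.4 kcal/mol; the gap between the two, counted as the cyclopropyl member's barrier less the ethyl member's, changes from +2.9 kcal/mol to +2.4 kcal/mol, by 0.5 kcal/mol.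

Across 161 counted pairs of 208 reactions in this class, the sizes of the moves have these medians: 5.1 kcal/mol for a barrier, 0.4 kcal/mol for a gap; for eight of ten gaps the move is 0.9 kcal/mol or less; the order that is called at B3LYP-D3(BJ)/def2-SVP, in 97 pairs, stands at B3LYP-D3(BJ)/def2-TZVP in 81, is turned round in 2 and is too close to call in 14; the count takes in this pair too.

Turning to a further pair of the class, carry the gap over from B3LYP-D3(BJ)/def2-SVP to B3LYP-D3(BJ)/def2-TZVP unchanged and allow 0.9 kcal/mol, which covers eight cases of ten; a barrier by itself moves by 5.1 kcal/mol in the median, at least twice as far as a gap (0.4 kcal/mol); none of these numbers says how accurate either level is.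

The gap of this pair moves by 0.5 kcal/mol, which lies within the 0.9 kcal/mol that covers eight cases of ten; the order of the two holds, with the ethyl member the lower at B3LYP-D3(BJ)/def2-SVP as at B3LYP-D3(BJ)/def2-TZVP.

How often such an estimate holds was counted on some computed cases of the class; for further cases it may hold less often.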